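The forecaster thought at once of a ring closure along a four-carbon chain. I follow that thought. The open form is `C[C:5](=[C:9]=O)[CH:2]=[C:6](C)C`. The chain runs from C9 through C5 and C2 to C6. C9 carries the oxygen. C5 carries one methyl group. C6 carries two. The closed form is `C[C:5]1=[CH:2][C:6](C)(C)[C:9]1=O`, a ring of four atoms with the oxygen still on C9.

What has to happen? C6-C9 forms. C5-C9 drops to a single bond. C5-C2 rises to a double bond. C6-C2 drops to a single bond. That is everything the drawings ask for.

Now the forecaster's reasoning toward the barrier. The forecaster pictured C6 as the nucleophilic end of the chain. It reasoned that C9 would be the electrophilic end. A closure polarized in this way should cost less than a closure of a plain hydrocarbon chain, the forecaster argued. It expected the two methyl groups on C6 to help the chain ends come together.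

Next, the length of the new bond. The forecaster reasoned that C9 would be approached by the alkene end with only some rotation of the chain. The new bond should therefore still be long at the saddle point.

Then the position of the saddle point. The forecaster assumed that the closure would release energy, and it thought that this should pull the saddle point toward the reactant side. It held that the reorganization of the double bonds would push the other way. Its guess was a central transition state.

I turn to the calculation, geometry before energy. The saddle point shows a C6-C9 distance of 2.11 Å at the transition state. For the closed ring the calculation gives a C6-C9 distance of 1.57 Å at the product end of the path. As for how the path runs, along the path the bonds change in one stage.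

How far along are the bonds? A convention comes in here: by bond order is meant the Wiberg bond order in the IAO basis, by charge the IAO charge. The calculation gives C6-C9 with a bond order of 0.40 at the transition state, and C6-C9 stands at 41% of its change in bond order. Around the chain it gives C5-C9 with a bond order of 1.33, C5-C2 with a bond order of 1.38 and C6-C2 with a bond order of 1.32.

What about the two chain ends? In the open form the calculation puts 0.41 e on C9 at the reactant end of the path and 0.02 e on C6. At the saddle point it puts 0.37 e on C9 at the transition state and -0.03 e on C6.

Now I need energies. One convention again: unless something else is named, an energy here is an electronic energy at B3LYP-D3(BJ)/def2-SVP in the gas phase, and a barrier is counted from the minimum at the reactant end of the path. Between open and closed form the calculation gives a reaction energy of 0.3 kcal/mol in electronic energy between the minima at the two ends of the path at B3LYP-D3(BJ)/def2-SVP in the gas phase. How high is the climb? The calculation shows that on this one geometry the barrier in electronic energy above the minimum at the reactant end of the path in the gas phase comes to 32.3 kcal/mol at M06-2X/def2-TZVP, 30.5 kcal/mol at ωB97M-V/def2-TZVP and 29.4 kcal/mol at B3LYP-D3(BJ)/def2-SVP.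

Now the guesses, one at a time. On the new bond: the blind forecast of 2.15 Å for C6-C9 at the transition state came out 0.04 Å too long, which counts as a hit. On where the saddle point lies: the blind forecast that the transition state would be central holds: the saddle point is central. On the height of the climb: the blind forecast of 22.0 kcal/mol for the barrier in electronic energy above the minimum at the reactant end of the path at B3LYP-D3(BJ)/def2-SVP in the gas phase came out 7.4 kcal/mol too low.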